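Which of the two orientations of the nitrile ylide `C[C:4]#[N+:2][CH2-:3]` across the alkene `N#CC[C:7]1=[CH:9]CCCC1` has the lower barrier, and how do the two transition states compare?

In the ylide, C3 is a methylene end with a formal negative charge. It is bonded to N2, which bears the formal positive charge, and N2 is bonded to C4, which carries a methyl group. The alkene is a six-membered ring with one double bond. That double bond joins C7 and C9. C7 carries the cyanomethyl group, and C9 carries a single hydrogen.

Two bonds form on either path, and the paths differ in which end of the ylide meets which alkene carbon. The cyanomethyl-bearing carbon at unsubstituted carbon path is drawn as `C[C:4]#[N+:2][CH2-:3].N#CC[C:7]1=[CH:9]CCCC1>>C[C:4]1=[N:2][CH2:3][C@:7]2(CC#N)CCCC[C@H:9]12`: C4-C9 forms and C3-C7 forms. The cyanomethyl-bearing carbon at substituted carbon path is drawn as `C[C:4]#[N+:2][CH2-:3].N#CC[C:7]1=[CH:9]CCCC1>>C[C:4]1=[N:2][CH2:3][C@H:9]2CCCC[C@@:7]12CC#N`: C4-C7 forms and C3-C9 forms. On each path the ring bond between C7 and C9 drops to a single bond, and the triple bond between N2 and C4 drops to a double bond. Each product carries a new five-membered ring fused to the six-membered ring. That new ring holds C3, N2, C4, C7 and C9 in both products.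

The forecaster reasoned that C3 would be the nucleophilic end of the ylide and C4 the electrophilic end, but was probably mistaken, as the nucleophilic end of a simple nitrile ylide is usually the nitrile carbon, here C4. It judged that the cyanomethyl group would act mainly as an alkyl branch on C7. The forecaster expected that C3 would attack the open carbon C9 on the path joining C4 to C7. Positive character should then collect on the tertiary C7. The slender C4 should then close onto C7 at small penalty. The forecaster argued that the rival path would force C3 onto the substituted C7 and would leave positive character on the secondary C9. The forecaster expected that the cyanomethyl-bearing carbon at substituted carbon path would have the lower barrier, and it guessed a size for the gap as well.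

Unless something else is named, barriers are counted from the separated molecules and given in electronic energy, in the gas phase, at ωB97M-V/def2-TZVP//B3LYP-D3(BJ)/def2-SVP. The blind forecast that the cyanomethyl-bearing carbon at substituted carbon path would have the lower barrier holds: the barrier in electronic energy above the separated molecules at ωB97M-V/def2-TZVP//B3LYP-D3(BJ)/def2-SVP in the gas phase on the cyanomethyl-bearing carbon at substituted carbon path, 7.4 kcal/mol, is lower than that on the cyanomethyl-bearing carbon at unsubstituted carbon path, 8.6 kcal/mol. As for the size of the separation, the blind forecast of 3.0 kcal/mol for the gap by which the cyanomethyl-bearing carbon at substituted carbon path would lie below the other, both barriers taken in electronic energy above the separated molecules at ωB97M-V/def2-TZVP//B3LYP-D3(BJ)/def2-SVP in the gas phase, came out 1.8 kcal/mol too large, which counts as a hit.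

The transition states come next. The bond orders are of Wiberg's kind, in the IAO basis, at B3LYP-D3(BJ)/def2-SVP. How far have the forming bonds come at each saddle point? In the calculation, C4-C9 has made 26% of its change in bond order at the transition state of the cyanomethyl-bearing carbon at unsubstituted carbon path, and C3-C7 has made 24% of its change in bond order. Put as a relation between the two bonds, C4-C9 and C3-C7 are about equally far along at the transition state of the cyanomethyl-bearing carbon at unsubstituted carbon path. The rival saddle point has its own pair of values: C4-C7 has made 27% of its change in bond order at the transition state of the cyanomethyl-bearing carbon at substituted carbon path, and C3-C9 has made 28% of its change in bond order. For this pair, C3-C9 and C4-C7 are about equally far along at the transition state of the cyanomethyl-bearing carbon at substituted carbon path.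

The verdict on the two computed paths can now be stated: the cyanomethyl-bearing carbon at substituted carbon path is favoured over the cyanomethyl-bearing carbon at unsubstituted carbon path, of the paths computed, and the barrier in electronic energy above the separated molecules at ωB97M-V/def2-TZVP//B3LYP-D3(BJ)/def2-SVP in the gas phase of the cyanomethyl-bearing carbon at substituted carbon path lies 1.2 kcal/mol below that of the cyanomethyl-bearing carbon at unsubstituted carbon path. On the position along the path, the transition state is early in both paths. Setting the two saddle points side by side, the two paths are about the same in the mean share of their change in bond order that the two forming bonds have made and the synchronicity, all at the transition state.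

Turning to the products, the reaction energy in electronic energy between the separate, relaxed molecules of the two sides at ωB97M-V/def2-TZVP//B3LYP-D3(BJ)/def2-SVP in the gas phase on the cyanomethyl-bearing carbon at unsubstituted carbon path, -76.8 kcal/mol, is lower than that on the cyanomethyl-bearing carbon at substituted carbon path, -75.7 kcal/mol. A final comparison concerns the barriers themselves: the barrier in electronic energy above the separated molecules at B3LYP-D3(BJ)/def2-SVP in the gas phase on the cyanomethyl-bearing carbon at substituted carbon path, 3.9 kcal/mol, is lower than that on the cyanomethyl-bearing carbon at unsubstituted carbon path, 5.3 kcal/mol.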